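We start at the reactant end of the path, with every bond as the left-hand structure draws it, and we put the whole step on the board: `Fc1cc[c:7]([N:2]=[N+:8]=[N-:1])[n:4]n1>>Fc1cc[c:7]2[n:2][n:8][n:1][n:4]2n1`. The left side, `[N-:1]=[N+:8]=[N:2][c:7]1ccc(F)n[n:4]1`, has a six-membered ring of four carbons and two neighbouring nitrogens. One ring carbon carries fluorine. C7 carries a chain of three nitrogens, N2, N8 and N1, with N2 bonded to C7, a formal plus charge on N8 and a formal minus charge on N1. N4 is the ring nitrogen bonded to C7, and the other ring nitrogen is bonded to the carbon that carries fluorine.

On the right, `Fc1cc[c:7]2[n:2][n:8][n:1][n:4]2n1` has a five-membered ring fused to the six-membered ring. In that structure C7 is bonded to N2 and N4, N2 to N8, N8 to N1, and N1 to N4, so the chain has closed onto the ring. Both sides hold the same atoms, so one molecule turns into another with no partner. The right-hand structure is drawn with no formal charges. N4-N1 is the one bond that the drawing marks as new: N1 is the end of the chain and N4 is in the ring.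

The step drawn here, read from left to right, is an azide-tetrazole ring closure.

The open matters are the place of the transition state, the state of N4-N1 along the way and the height of the climb; we take them one at a time. For the numbers we agree that unless something else is named, an energy here is an electronic energy at B3LYP-D3(BJ)/def2-SVP in the gas phase, and a barrier is counted from the minimum at the reactant end of the path. Also, the bond orders are of Wiberg's kind, in the IAO basis. The path has a single stage.

Where does the transition state lie? The transition state comes at 37% of the stretch of the path in which the bonds change. How far has the bond change come there? Judged by how far the bond change has come at the transition state, 29% (under 40% early, over 60% late), the transition state is early; the per cent of the stretch says where it lies on the way, which is another measure.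

Let us keep one finger on N1 and one on N4. How far apart do they stand at the top of the climb? At 37% of the stretch of the path in which the bonds change the electronic energy at B3LYP-D3(BJ)/def2-SVP in the gas phase is 19.2 kcal/mol above the minimum at the reactant end of the path, with N4-N1 at 2.06 Å (bond order 0.38).

How high is the barrier? The calculation gives a 19.2 kcal/mol barrier in electronic energy above the minimum at the reactant end of the path at B3LYP-D3(BJ)/def2-SVP in the gas phase. Beside it stands a 19.6 kcal/mol barrier in electronic energy above the minimum at the reactant end of the path at ωB97M-V/def2-TZVP//B3LYP-D3(BJ)/def2-SVP in the gas phase.

We stay with N4-N1 and move on toward the right-hand structure. What length and bond order does it have further along? At 96% of the stretch of the path in which the bonds change the electronic energy at B3LYP-D3(BJ)/def2-SVP in the gas phase is 1.3 kcal/mol above the minimum at the reactant end of the path, with N4-N1 at 1.44 Å (bond order 1.11). At 96% of that stretch the path is not yet at its end: the energy there lies 5.4 kcal/mol above the minimum at the product end of the path. For the whole step the calculation finds a reaction energy of -4.1 kcal/mol in electronic energy between the minima at the two ends of the path at B3LYP-D3(BJ)/def2-SVP in the gas phase.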